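Bonds to sort out in `CCO[C:5]1=[C:8](C(=O)OC)[CH2:6][S:9](=O)(=O)[CH2:2]1>>CCO[C:5]([C:8](C(=O)OC)=[CH2:6])=[CH2:2].O=[S:9]=O`: C6-S9 and C2-S9 break, C6-C8 rises to a double bond, C5-C2 rises to a double bond, and C8-C5 drops to a single bond. As drawn, from left to right, this step is a cheletropic loss of sulfur dioxide from a 3-sulfolene to a diene.

Reactant first, `CCO[C:5]1=[C:8](C(=O)OC)[CH2:6][S:9](=O)(=O)[CH2:2]1`, read as a five-membered ring: S9, C2, C5, C8, C6 and back to S9. One sulfur, four carbons. S9 sits between the two methylene carbons C2 and C6 and also carries two oxygens, each drawn with a double bond. Those two sulfur-oxygen bonds are the same on both sides of the arrow. C5 and C8 are the two ring carbons joined by the double bond, and neither carries a hydrogen. C5 bears an ethoxy group, attached through its oxygen. C8 bears a methyl ester, attached through the carbonyl carbon. The ring is unsymmetrical as drawn: C2 is the methylene next to the ethoxy-bearing carbon, and C6 is the methylene next to the ester-bearing carbon. Each of C2 and C6 keeps its two hydrogens throughout, and the ethoxy and ester groups sit outside the list of changing bonds.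

Two molecules on the right. The ring is gone: `[CH2:2]=[C:5](OCC)[C:8](=[CH2:6])C(=O)OC` is an open chain with new double bonds at both ends, making C2 and C6 terminal methylene ends, with the ethoxy group on C5 and the ester on C8. The other is `O=[S:9]=O`, where S9 now holds its two oxygens and bears no carbon.

Geometries from B3LYP-D3(BJ)/def2-SVP; on them electronic energies in the gas phase, barriers from the reactant at its lowest located minimum. This step's barrier reads 19.3 kcal/mol at B3LYP-D3(BJ)/def2-SVP and 33.4 kcal/mol at ωB97M-V/def2-TZVP, a move by +14.1 kcal/mol. The class's own record, 477 steps computed alike: a median move of +14.2 kcal/mol, eight of ten from +13.2 kcal/mol to +15.4 kcal/mol: this step lies inside that span. In eight of ten or more of these steps the class's median, added to the barrier at B3LYP-D3(BJ)/def2-SVP, gave the barrier at ωB97M-V/def2-TZVP to within 1.2 kcal/mol: on a next step of the class computed alike allow for that much. Tried on this step: 33.5 kcal/mol expected, 33.4 kcal/mol found at ωB97M-V/def2-TZVP: off by 0.1 kcal/mol, inside the allowance.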